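`c1cncc([C@@H:5]([CH:4]=[CH2:1])[S:9][C:2]#[N:7])c1>>c1cncc(/[CH:5]=[CH:4]/[CH2:1][N:7]=[C:2]=[S:9])c1`

`C1CCC([C@@H:5]([CH:4]=[CH2:1])[S:9][C:2]#[N:7])C1>>C1CCC(/[CH:5]=[CH:4]/[CH2:1][N:7]=[C:2]=[S:9])C1`

Taken from left to right as drawn, the one reaction is a [3,3]-sigmatropic rearrangement of an allylic cyanate or thiocyanate to an isocyanate or isothiocyanate and so is the other.

The single change between the two structures is the group on C5: a 3-pyridyl ring in the 3-pyridyl member, a cyclopentyl ring in the cyclopentyl member. On the left-hand side of each reaction stands an allylic thiocyanate. There, C5 carries the group, one hydrogen, the vinyl unit C4-C1 and the sulfur atom S9, and S9 is joined to the cyano carbon C2, which bears the nitrogen atom N7. On the right-hand side stands an allylic isothiocyanate, in which the methylene carbon C1 is bonded to N7, and C2 is doubly bonded to both N7 and S9. In both reactions the right-hand side has the new bond N7-C1, and the bond S9-C5 is lost. C4-C1 drops to a single bond. C5-C4 rises to a double bond, and so does C2-S9. N7-C2 is drawn as a triple bond on the left-hand side and as a double bond on the right-hand side. On each side the varied group sits directly on C5, an atom whose bonds change. In the 3-pyridyl member, the ring nitrogen lies further off, with one ring carbon between it and the ring carbon attached to C5.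

Neither the level nor the medium changes: each number is a reaction energy at B3LYP-D3(BJ)/def2-SVP in the gas phase; the four numbers rest on the structures optimised at B3LYP-D3(BJ)/def2-SVP, on which the harmonic frequencies are computed at the same level; either member's reaction energy is a difference between the reactant and the product, each at its lowest located minimum: right-hand side less left-hand side; lower means further towards the negative; at 1.0 kcal/mol or less apart, two reaction energies are too close to call; in the zero-point-corrected energy each molecule's electronic energy is raised by the zero-point energy of its harmonic vibrations.

Taken in electronic energy, the reaction energy is -17.0 kcal/mol in the 3-pyridyl member's case and -12.3 kcal/mol in the cyclopentyl member's: the 3-pyridyl member is lower in reaction energy by 4.7 kcal/mol.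

For the reaction energy in the zero-point-corrected energy the calculation returns -15.8 kcal/mol for the 3-pyridyl member and -11.3 kcal/mol for the cyclopentyl member: the 3-pyridyl member is lower in reaction energy by 4.5 kcal/mol.

Run the cyclopentyl member's reaction forwards and the 3-pyridyl member's backwards, on paper: the energy of that exchange is the cyclopentyl member's reaction energy less the 3-pyridyl member's.

From electronic energy to the zero-point-corrected energy, +1.2 kcal/mol is the shift of the 3-pyridyl member's reaction energy and +1.0 kcal/mol that of the cyclopentyl member's; with its sign, the difference is +4.7 kcal/mol before and +4.5 kcal/mol after the change, 0.2 kcal/mol apart.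

From 147 reactions of this class 205 pairs were formed and counted: one reaction energy shifts by 0.4 kcal/mol and a pair's difference by 0.2 kcal/mol (median sizes); in eight pairs out of ten the difference changes by 0.4 kcal/mol at most; ranking is possible in electronic energy for 151 pairs: in the zero-point-corrected energy the ranking comes out the same in 148, opposite in none, too close to call in 3; this pair was itself counted.

On a further pair from this class, the difference in electronic energy is kept as the estimate in the zero-point-corrected energy, with 0.4 kcal/mol either way covering eight cases out of ten; in 148 of the 151 ranked pairs the lower member stays the same; for a single reaction energy the median shift is 0.4 kcal/mol, two times the difference's 0.2 kcal/mol or more; the accuracy of the harmonic treatment is not what these counts test.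

The rule, applied to this pair, misses by 0.2 kcal/mol, within the 0.4 kcal/mol allowed; the ranking is the same both times: the 3-pyridyl member lies lower in electronic energy and in the zero-point-corrected energy.

How often such an estimate holds was counted on some computed cases of the class; for further cases it may hold less often.

On the same geometries the more reliable ωB97M-V/def2-TZVP gives electronic reaction energies of -7.8 kcal/mol for the 3-pyridyl member and -4.4 kcal/mol for the cyclopentyl member.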